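Bonds made and broken are named here by the atom labels of `C[Se@:7](=[O:2])[CH2:1][CH2:6]c1ccccc1F>>C[Se:7][OH:2].Fc1ccccc1[CH:6]=[CH2:1]`. As drawn, from left to right, this step is a selenoxide syn elimination. H6-O2 is the new bond on the product side, and H6-C6 and C1-Se7 are gone. H6 passes from C6 to O2. C6-C1 rises to a double bond, and Se7-O2 drops to a single bond. The reactant, `C[Se@:7](=[O:2])[CH2:1][CH2:6]c1ccccc1F`, is a selenoxide in which Se7, a stereocentre as drawn, bears a methyl group, the doubly bonded O2 and the methylene carbon C1. C1 is joined to C6, a second methylene carbon, which holds H6, one further hydrogen and a benzene ring with a fluorine on the ring carbon next to the point of attachment. The product side consists of two separate molecules. In `C[Se:7][OH:2]`, Se7 bears the methyl group and a hydroxyl group made up of O2 and the former H6. The other molecule, `[CH2:1]=[CH:6]c1ccccc1F`, is a fluorostyrene whose vinyl group is built from C6, attached to the ring, and C1, the methylene end. At the transition state the reacting atoms form a ring of five atoms: H6, O2, Se7, C1 and C6. A reaction energy is the difference between the separate, relaxed molecules of the two sides; the two levels differ in how the energy is computed, not in the structures: the geometries are those of B3LYP-D3(BJ)/def2-SVP; the comparison is of electronic energies in the gas phase. The reaction energy of this step is -4.9 kcal/mol at B3LYP/def2-SVP, 2.6 kcal/mol at B3LYP-D3(BJ)/def2-SVP: the reaction energy shifts by +7.5 kcal/mol; the reaction energy's sign turns between the two levels. Within the class, over 99 counted steps, the median shift is +8.2 kcal/mol, with eight of ten between +6.4 kcal/mol and +11.7 kcal/mol; among those counted, this step lies inside that span. On a further step of the class, the reaction energy at B3LYP-D3(BJ)/def2-SVP is estimated as the one at B3LYP/def2-SVP plus 8.2 kcal/mol, with a margin of 3.5 kcal/mol (how far that span reaches from its median); what the margin covers is the shift's spread among the counted steps, not the error of either level. This step by the rule: -4.9 kcal/mol plus 8.2 kcal/mol comes to 3.3 kcal/mol; the calculation at B3LYP-D3(BJ)/def2-SVP has 2.6 kcal/mol; the difference, 0.7 kcal/mol, is inside the margin.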